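`[CH2:4]=[S+:9][O-:2].C/[CH:7]=[CH:8]\c1cccnc1`

Five atoms make up the ring at the saddle point of this step, C4, S9, O2, C7 and C8, and the step as drawn is `[CH2:4]=[S+:9][O-:2].C/[CH:7]=[CH:8]\c1cccnc1>>C[C@H:7]1[O:2][S:9][CH2:4][C@H:8]1c1cccnc1`. Note for later: read the two partners separately. On one side stands `[CH2:4]=[S+:9][O-:2]`, a chain of three atoms: the methylene carbon C4 is double-bonded to S9, and S9 is singly bonded to O2, with a formal plus on S9 and a formal minus on O2. On the other side stands the alkene `C/[CH:7]=[CH:8]\c1cccnc1`, whose double bond is C8-C7. C7 carries a methyl group and C8 carries a pyridine ring, attached through a carbon meta to the ring nitrogen; the two groups are drawn cis across the double bond.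

Now pair up the ends. The chain ends in C4 and O2, the alkene ends in C7 and C8, and that allows two pairings. This step puts C4 on the carbon with the pyridine ring and O2 on the carbon with the methyl group. C4-C8 forms and O2-C7 forms in the same step. C4-S9 drops to a single bond, and so does C8-C7. The product `C[C@H:7]1[O:2][S:9][CH2:4][C@H:8]1c1cccnc1` is drawn as a five-membered ring that runs O2, S9, C4, C8, C7 and back to O2, with no formal charges left. Sulfur now has two single bonds, one to oxygen and one to carbon. The methyl group and the pyridine ring stay where they were, and both ring carbons that carry them are drawn as stereocentres. None of the pyridine atoms is labelled. The transition state is exo.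

How high is the barrier to this ring closure?

Each number in a solvent rests on single points at the gas-phase geometries, in electronic energy at B3LYP-D3(BJ)/def2-SVP, and is set against the gas phase; the barrier is counted from the complex of the two partners; up to 0.5 kcal/mol counts as about the same. For this step the calculation finds a barrier of 18.9 kcal/mol in the gas phase. In the conductor-like model acetonitrile raises the barrier by 0.2 kcal/mol and toluene raises it by 0.1 kcal/mol: both count as about the same as in the gas phase. In SMD acetonitrile lowers the barrier by 0.7 kcal/mol and toluene lowers it by 0.6 kcal/mol. For acetonitrile SMD leaves the barrier 0.9 kcal/mol below the conductor-like model's, the larger of the two gaps between the models. The charges are IAO charges. The labelled atoms are the methylene carbon C4, the sulfur S9 and the oxygen O2 of one partner and the alkene carbons C7 and C8 of the other; at them C4-C8 and O2-C7 form, C4-S9 and C8-C7 drop to single bonds, and S9-O2 is drawn single on both sides. At the transition state the labelled atoms bear 0.52 e less charge, signs aside, than at the reactant end of the path. Take 100 steps computed alike whose labelled atoms bear over 0.10 e less charge, signs aside, at the transition state: acetonitrile in the conductor-like model lowers the barrier in 30 of them, leaves it about the same in 35 and raises it in 35; this step is among the 35 with about the same barrier; in SMD acetonitrile lowers this step's barrier. With the geometries unchanged, a better level, ωB97M-V/def2-TZVP, gives this step a gas-phase barrier of 26.1 kcal/mol.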